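A: Look at the groups around the reacting atoms in `c1(nn(-c2ccccc2)c(N(/C=C\C(=O)c2cccs2)[C:2]([O:7][C:9](C)([CH3:3])C)=[O:5])c1)-c1ccccc1>>C[C:9](=[CH2:3])C.c1(-n2c(N([C:2](=[O:7])[OH:5])/C=C\C(=O)c3sccc3)cc(-c3ccccc3)n2)ccccc1`. On the left, C9 carries O7, C3 and two further methyl groups. C3 is itself a methyl carbon, and H3 is one of its hydrogens. O7 links C9 to the carbonyl carbon C2, whose double-bonded oxygen is O5. C2 also sits on a nitrogen that holds a diphenylpyrazole ring and an alkenyl chain bearing a thienyl ketone.

B: What has to change between the two sides?

A: The reaction is a loss of isobutene from a tert-butyl carbamate. O5-H3 forms, while C9-O7 and C3-H3 break. C2-O5 becomes single, O7-C2 rises to a double bond, and C9-C3 becomes double.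

B: And around C2?

A: C2 keeps all three of its neighbours: the nitrogen, O5 and O7. No drawn bond at that nitrogen forms or breaks.

B: H3 sits on C3 in the reactant and on O5 in the product. How long are the bonds at the transition state? How stretched is C9-O7 there, and how close is H3 to O5?

A: In the calculation, the two bonds that break have a C9-O7 separation of 1.48 Å at the reactant end of the path and a C3-H3 distance of 1.09 Å at the path's start. The saddle point shows lengths of 1.48 Å for O5-H3 and 2.31 Å for C9-O7 and 1.22 Å for C3-H3. The new bond shows O5-H3 at 0.98 Å at the path's product end.

B: Lengths are one measure. Here, bond orders are Wiberg's, taken from GFN2-xTB. What are the values for the three bonds that form or break?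

A: The transition state has C9-O7 with a bond order of 0.13 in the transition structure, C3-H3 with a bond order of 0.58 and O5-H3 with a bond order of 0.23.

B: And the bonds between heavy atoms that stay joined on both sides?

A: The carbonyl unit has C2-O5 with a bond order of 1.39 and O7-C2 with a bond order of 1.47. The pair of carbons that forms the alkene has C9-C3 with a bond order of 1.35.

B: How high is the barrier, and where does the step finish?

A: For the energies, counting starts at the reactant-side minimum, with gas-phase electronic energy. Behind both geometries and energies stands OrbMol v2 (a neural network potential). The potential stands in for ωB97M-V with def2-TZVPD. Each electronic energy carries a correction from a small network taught on similar steps at the potential's target DFT level. The computation returns a barrier that comes to 37.0 kcal/mol. For the whole step it gives a 9.4 kcal/mol reaction energy, between the minima at either end, the products staying together as one complex. A single starting conformer stands behind the barrier. Zero-point energy is left out of the electronic energies, while a hydrogen moves in this step.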